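Notes to self on this step: `[C@@H](CC)([C@@H](NC(OC(C)(C)C)=O)[CH:7]=[O:9])C.C1CC[CH:11]=[C:3]([N:4]2[C@@H](CCC2)[C:8]([OH:1])=O)C1>>O=C(OC(C)(C)C)N[C@@H]([C@@H:7]([OH:9])[C@H:11]1CCCC/[C:3]1=[N+:4]1/[C@@H](CCC1)[C:8]([O-:1])=O)[C@@H](CC)C`.

On seeing the structures the forecaster thought that the enamine carbon C11 would add to the aldehyde carbon C7 in one concerted step. The forecaster pictured a cyclic arrangement in which the acid would hand H1 to O9 in that same step. For the barrier it reasoned that the reactants would be joined by a contact between the acid and O9. That contact should activate the carbonyl and should ease the barrier. The forecaster judged that the substituents on the carbon next to C7 would add a cost at C7. The forecaster argued that the carbamate on the neighbouring nitrogen would make the carbonyl slightly more electrophilic and would offset part of that cost. It also thought that the reactants might lose some stabilising contacts in forming the ordered ring. The forecaster inferred one figure for the barrier from these terms. For the geometry it expected C7-C11 to be clearly longer than a normal single bond. The forecaster reasoned that the proton transfer would need substantial negative charge on O9 before H1 could move. The forecaster argued that an alkoxide would be far more basic than a carboxylate, so H1 should be moving strongly at the saddle point. H1-O1 should therefore be noticeably stretched, with the proton leaning towards transfer.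

The step is an addition of a proline enamine to an aldehyde.

Now the drawing itself. In the substrate C7 is the aldehyde carbon and O9 is its oxygen. In the cyclohexanone proline enamine C11 is the ring carbon double-bonded to C3, C3 carries N4 of the proline ring, and O1 and H1 belong to the acid group at C8. In the product C7-C11 is a new bond, and the former H1 sits on O9. C3-C11 becomes single, N4-C3 rises to a double bond, and C7-O9 becomes a single bond. N4 bears a formal plus charge and O1 a formal minus charge.

Next, the calculation. A neural network potential named OrbMol v2 produced both energies and geometries. Gas-phase electronic energy is meant, measured from the complex of both partners, unless said otherwise.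

This step comes with a 12.5 kcal/mol barrier. The blind guess of 12.0 kcal/mol for the barrier turned out 0.5 kcal/mol too low. Across the step there is a -4.9 kcal/mol reaction energy from one end of the path to the other. The path was traced from a single starting conformer.

On to the bonds. GFN2-xTB provided the Wiberg bond orders. The three bonds that form or break have a C7-C11 bond order of 0.41 at the saddle, an O9-H1 bond order of 0.20 and an H1-O1 bond order of 0.63. The enamine part has a C3-C11 bond order of 1.35 beside an N4-C3 bond order of 1.36. The aldehyde carbonyl and the acid group give a C7-O9 bond order of 1.44 and an O1-C8 bond order of 1.24.

Lengths now. The new carbon-carbon bond shows a C7-C11 separation of 1.58 Å at the product end of the path against a C7-C11 distance of 2.02 Å in the transition state. The forecast of 1.90 Å for C7-C11 lay 0.12 Å too short. Around O9 there is an O9-H1 distance of 1.00 Å at the end of the path against an O9-H1 distance of 1.43 Å at the transition state. The acid's bond to H1 has H1-O1 at 0.98 Å at the start of the path against an H1-O1 distance of 1.05 Å in the transition structure. The guess of 1.20 Å for H1-O1 came out 0.15 Å too long. The potential was fitted to ωB97M-V/def2-TZVPD. One shift fitted to DFT on related steps lowered the energy of the saddle point by three tenths of a kcal/mol.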